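`FC(F)[C:1]#[N+:5][S-:7].C[C:8](C)=[CH:9]c1ccoc1`

When the group on C9 is swapped from 3-furyl to formyl, what happens to the barrier and to the transition state?

The single change is that group on C9, and nothing else differs. The 3-furyl member starts from `C[C:8](C)=[CH:9]c1ccoc1`, the formyl member from `C[C:8](C)=[CH:9]C=O`, and both meet the same partner, `FC(F)[C:1]#[N+:5][S-:7]`. Now find where the group sits relative to the reacting atoms. Two bonds form, S7-C9 and C1-C8, and they close the ring. In the same step C8-C9 drops to a single bond, and C1-N5, drawn triple in the partner, is drawn double in the product. The product `C[C:8]1(C)[C:1](C(F)F)=[N:5][S:7][C@H:9]1c1ccoc1` has a five-membered ring. The group therefore stands directly on an atom that gains a bond, and one atom away from C8, which gains the other new bond.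

That leaves three questions. How high is the barrier with each group? What does the new bond at C9 look like at the transition state? What about C1-C8, one atom further off?

Take the energies next, with this convention: energies are given in electronic energy at ωB97M-V/def2-TZVP//B3LYP-D3(BJ)/def2-SVP in the gas phase, unless something else is named, and a barrier is counted from the separated molecules. In the calculation, going from the formyl member to the 3-furyl member raises the barrier in electronic energy above the separated molecules at ωB97M-V/def2-TZVP//B3LYP-D3(BJ)/def2-SVP in the gas phase by 1.5 kcal/mol, from 7.7 kcal/mol to 9.2 kcal/mol.

Before we look at the transition states, one term needs fixing: by bond order is meant the Wiberg bond order in the IAO basis, at B3LYP-D3(BJ)/def2-SVP. Begin at the atom that carries the group. For the bond from sulfur to that carbon, the optimised structures give this comparison: S7-C9 at the transition state of the formyl member, 2.82 Å, is shorter than that bond at the transition state of the 3-furyl member, 3.02 Å. Move one atom along to the other new bond, where C1-C8 at the transition state of the formyl member, 2.21 Å, is shorter than that bond at the transition state of the 3-furyl member, 2.25 Å. How far have the bonds come, and how evenly? Here the two members are about the same in the mean share of their change in bond order that the two forming bonds have made and the synchronicity, all at the transition state, and the transition state is early in both members.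

Where does the step end? On the product side, the reaction energy in electronic energy between the separate, relaxed molecules of the two sides at ωB97M-V/def2-TZVP//B3LYP-D3(BJ)/def2-SVP in the gas phase for the 3-furyl member, -59.2 kcal/mol, is lower than that for the formyl member, -56.6 kcal/mol. The energies at the level of the geometries give a second view of the barriers: the barrier in electronic energy above the separated molecules at B3LYP-D3(BJ)/def2-SVP in the gas phase for the formyl member, 2.2 kcal/mol, and that for the 3-furyl member, 1.4 kcal/mol, are about the same.

And the S7-C9 distance at the transition state, does it go with the barrier in this pair?

In this pair the lower barrier in electronic energy above the separated molecules at ωB97M-V/def2-TZVP//B3LYP-D3(BJ)/def2-SVP in the gas phase goes with the shorter S7-C9 distance at the transition state.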